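The question is what number the barrier of this step is, once its starting point, level of theory and medium are named.

The step as drawn is `CC/[N:8]=[CH:5]/[CH:7]=[CH:2]\[CH3:1]>>CC[NH:8]/[CH:5]=[CH:7]\[CH:2]=[CH2:1]`. In the reactant, the imine nitrogen N8 carries an ethyl group and is double-bonded to C5. C5 is joined to C7, C7 is double-bonded to C2, and C2 carries the methyl carbon C1, which holds the migrating hydrogen H1. In the product, N8 carries the ethyl group and the former H1, C5 is double-bonded to C7, and C2 is double-bonded to C1, now a methylene end.

As drawn, from left to right, this step is a [1,5] sigmatropic shift of hydrogen from a methyl group, cis to the imine carbon and facing the lone pair of nitrogen, to the nitrogen of a 1-azadiene, giving a dienamine.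

H1-C1 breaks and H1-N8 forms. Along the chain, C1-C2 rises to a double bond, C2-C7 drops to a single bond, C7-C5 rises to a double bond and C5-N8 drops to a single bond.

How high is the saddle point between these two structures? From where is that height counted? How far does the number move with the level of theory, and how far with a continuum medium?

Here the level is ωB97M-V/def2-TZVP//B3LYP-D3(BJ)/def2-SVP in the gas phase, energies are told in electronic energy and a barrier is measured from the reactant at its lowest located minimum, save where something else is named. On that footing the step has a barrier of 29.5 kcal/mol above the reactant at its lowest located minimum, in electronic energy at ωB97M-V/def2-TZVP//B3LYP-D3(BJ)/def2-SVP in the gas phase.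

One molecule reacts here, so the count involves one partner. The path also has an end of its own on the reactant side, and from that starting point the step has a barrier of 29.5 kcal/mol above the minimum at the reactant end of the path, in electronic energy at ωB97M-V/def2-TZVP//B3LYP-D3(BJ)/def2-SVP in the gas phase.

Next comes the level of theory. Level after level on the same structures (the saddle point and the minima on both sides, from B3LYP-D3(BJ)/def2-SVP), the barrier in electronic energy above the reactant at its lowest located minimum in the gas phase reads 26.1 kcal/mol at B3LYP-D3(BJ)/def2-SVP, 30.7 kcal/mol at B3LYP/6-31G(d), 25.2 kcal/mol at PBE0-D3(BJ)/def2-TZVP, 28.7 kcal/mol at ωB97X-D/6-311+G(d,p) and 29.5 kcal/mol at ωB97M-V/def2-TZVP.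

Starting from the level that supplied the geometries, in electronic energy in the gas phase, the change from B3LYP-D3(BJ)/def2-SVP to B3LYP/6-31G(d)//B3LYP-D3(BJ)/def2-SVP raises the barrier, counted from the reactant at its lowest located minimum, by 4.6 kcal/mol. A second comparison runs from that reference too: in electronic energy in the gas phase, the change from B3LYP-D3(BJ)/def2-SVP to PBE0-D3(BJ)/def2-TZVP//B3LYP-D3(BJ)/def2-SVP moves the barrier, counted from the reactant at its lowest located minimum, by 0.9 kcal/mol: the two values count as about the same. A third completes the set: in electronic energy in the gas phase, the change from B3LYP-D3(BJ)/def2-SVP to ωB97X-D/6-311+G(d,p)//B3LYP-D3(BJ)/def2-SVP raises the barrier, counted from the reactant at its lowest located minimum, by 2.6 kcal/mol.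

Continuum media come last. The barrier, counted from the reactant at its lowest located minimum, moves by 0.1 kcal/mol on the way from the gas phase into a conductor-like polarizable continuum model of acetonitrile, at B3LYP-D3(BJ)/def2-SVP, in electronic energy: the two values count as about the same, and the barrier, counted from the reactant at its lowest located minimum, moves by 0.0 kcal/mol on the way from the gas phase into the SMD (solvation model based on density) continuum model of acetonitrile, at B3LYP-D3(BJ)/def2-SVP, in electronic energy: the two values count as about the same. The other solvent in the calculation enters next: the barrier, counted from the reactant at its lowest located minimum, moves by 0.0 kcal/mol on the way from the gas phase into a conductor-like polarizable continuum model of toluene, at B3LYP-D3(BJ)/def2-SVP, in electronic energy: the two values count as about the same, and the barrier, counted from the reactant at its lowest located minimum, moves by 0.1 kcal/mol on the way from the gas phase into the SMD (solvation model based on density) continuum model of toluene, at B3LYP-D3(BJ)/def2-SVP, in electronic energy: the two values count as about the same.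

The path ends at the dienamine `C=C/C=C\NCC`. The step has a reaction energy of 2.5 kcal/mol between the minima at the two ends of the path, in electronic energy at ωB97M-V/def2-TZVP//B3LYP-D3(BJ)/def2-SVP in the gas phase. It also has a reaction energy of 2.0 kcal/mol between the minima at the two ends of the path, in electronic energy at B3LYP-D3(BJ)/def2-SVP in the gas phase.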